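By which bonds and over which barriers can the diene `C/[CH:1]=[CH:7]\[CH:8]=[CH2:3]` and the aldehyde `Fc1cc(F)cc([CH:2]=[O:6])c1` join into a six-membered ring, and what goes with the barrier on the four paths open to them?

All four paths start from these two molecules and end in a ring built from the same six atoms, as the reaction on one of them shows: `C/[CH:1]=[CH:7]\[CH:8]=[CH2:3].Fc1cc(F)cc([CH:2]=[O:6])c1>>C[C@H:1]1[CH:7]=[CH:8][CH2:3][C@H:2](c2cc(F)cc(F)c2)[O:6]1`. The diene brings its four chain carbons. C1 carries the methyl group, C3 is the methylene end, and C7 and C8 lie between them. As drawn, the double bonds of the diene are C1-C7 and C3-C8, and C7-C8 is the single bond that joins them. The aldehyde brings C2, which carries the difluorophenyl ring, and O6, its double-bonded oxygen. Two bonds form on every path, one at C2 and one at O6. C2-O6 drops to a single bond, C1-C7 and C3-C8 drop to single bonds, and C7-C8 rises to a double bond. At each transition state the reacting atoms form a ring of six atoms. In each product C1 and C2 are stereocentres.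

The fork lies in which end of the diene meets which atom of the aldehyde. On the two meta paths C3-C2 and C1-O6 form, and the carbon with the methyl group ends up bonded to the ring oxygen. On the two ortho paths C1-C2 and C3-O6 form, and the carbon with the methyl group ends up bonded to the carbon with the aryl ring. Each pair then divides by name. The endo meta path gives `C[C@H]1C=CC[C@H](c2cc(F)cc(F)c2)O1` and the exo meta path gives `C[C@@H]1C=CC[C@H](c2cc(F)cc(F)c2)O1`. The exo ortho path gives `C[C@@H]1C=CCO[C@@H]1c1cc(F)cc(F)c1` and the endo ortho path gives `C[C@@H]1C=CCO[C@H]1c1cc(F)cc(F)c1`.

Three questions are open. How far have the two new bonds come at each transition state? What barrier does each path have? And what goes with the barrier among the four?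

The bond orders are of Wiberg's kind, in the IAO basis, at B3LYP-D3(BJ)/def2-SVP. Take the endo meta path. C3-C2 has covered 44% of the way to its product bond order at the transition state of the endo meta path, and C1-O6 has covered 39% of the way to its product bond order. The optimised structure has a synchronicity of 0.94 at the transition state of the endo meta path. For the height of this saddle point and the others, energies are given in electronic energy at ωB97M-V/def2-TZVP//B3LYP-D3(BJ)/def2-SVP in the gas phase and a barrier is counted from the separated molecules, unless something else is named. This path has a barrier of 26.6 kcal/mol in electronic energy above the separated molecules at ωB97M-V/def2-TZVP//B3LYP-D3(BJ)/def2-SVP in the gas phase on the endo meta path.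

The exo meta path makes the same two bonds from the other arrangement. C3-C2 has covered 44% of the way to its product bond order at the transition state of the exo meta path, and C1-O6 has covered 37% of the way to its product bond order. At this saddle point the calculation finds a synchronicity of 0.92 at the transition state of the exo meta path. The path comes to a barrier of 28.8 kcal/mol in electronic energy above the separated molecules at ωB97M-V/def2-TZVP//B3LYP-D3(BJ)/def2-SVP in the gas phase on the exo meta path.

On the exo ortho path the new bonds are C1-C2 and C3-O6. C1-C2 has covered 43% of the way to its product bond order at the transition state of the exo ortho path, and C3-O6 has covered 43% of the way to its product bond order. That structure has a synchronicity of 1.00 at the transition state of the exo ortho path. The path shows a barrier of 30.3 kcal/mol in electronic energy above the separated molecules at ωB97M-V/def2-TZVP//B3LYP-D3(BJ)/def2-SVP in the gas phase on the exo ortho path.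

The endo ortho path makes those two bonds as well. C1-C2 has covered 45% of the way to its product bond order at the transition state of the endo ortho path, and C3-O6 has covered 44% of the way to its product bond order. Its saddle point has a synchronicity of 0.98 at the transition state of the endo ortho path. The path comes to a barrier of 27.8 kcal/mol in electronic energy above the separated molecules at ωB97M-V/def2-TZVP//B3LYP-D3(BJ)/def2-SVP in the gas phase on the endo ortho path.

How do the four paths stand against each other? The lowest barrier in electronic energy above the separated molecules at ωB97M-V/def2-TZVP//B3LYP-D3(BJ)/def2-SVP in the gas phase in the series is 26.6 kcal/mol, on the endo meta path, and the highest barrier in electronic energy above the separated molecules at ωB97M-V/def2-TZVP//B3LYP-D3(BJ)/def2-SVP in the gas phase in the series is 30.3 kcal/mol, on the exo ortho path. The four barriers span a range of 3.7 kcal/mol between the lowest and the highest value of the barrier in electronic energy above the separated molecules at ωB97M-V/def2-TZVP//B3LYP-D3(BJ)/def2-SVP in the gas phase in the series. Between the two endo paths, going from the endo meta path to the endo ortho path raises the barrier in electronic energy above the separated molecules at ωB97M-V/def2-TZVP//B3LYP-D3(BJ)/def2-SVP in the gas phase by 1.2 kcal/mol, from 26.6 kcal/mol to 27.8 kcal/mol. The endo meta path is favoured over the endo ortho path, of the paths computed. Within the meta pair, going from the exo meta path to the endo meta path lowers the barrier in electronic energy above the separated molecules at ωB97M-V/def2-TZVP//B3LYP-D3(BJ)/def2-SVP in the gas phase by 2.2 kcal/mol, from 28.8 kcal/mol to 26.6 kcal/mol. Within the exo pair, the barrier in electronic energy above the separated molecules at ωB97M-V/def2-TZVP//B3LYP-D3(BJ)/def2-SVP in the gas phase on the exo meta path, 28.8 kcal/mol, is lower than that on the exo ortho path, 30.3 kcal/mol.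

What sets the transition states apart in their bonds? The transition state is central in all four paths. For the ortho pair, at the transition state of the exo ortho path, C1-C2 and C3-O6 are about equally far along, and C1-C2 and C3-O6 are about equally far along at the transition state of the endo ortho path. On average the two forming bonds stand at 43% of their change in bond order at the transition state of the exo ortho path, and on average the two forming bonds stand at 44% of their change in bond order at the transition state of the endo ortho path. For the meta pair, on average the two forming bonds stand at 41% of their change in bond order at the transition state of the endo meta path, and on average the two forming bonds stand at 41% of their change in bond order at the transition state of the exo meta path.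

Now the four products. In rising order of the reaction energy in electronic energy between the separate, relaxed molecules of the two sides at ωB97M-V/def2-TZVP//B3LYP-D3(BJ)/def2-SVP in the gas phase: the exo meta path, -28.3 kcal/mol; the endo meta path, -27.2 kcal/mol; the exo ortho path, -25.8 kcal/mol, and the endo ortho path, -25.7 kcal/mol, about the same. Does the reaction energy go along with the barrier here?

Among the four paths, in three of the four pairs that differ in both, the lower barrier in electronic energy above the separated molecules at ωB97M-V/def2-TZVP//B3LYP-D3(BJ)/def2-SVP in the gas phase goes with the lower reaction energy between the separate, relaxed molecules of the two sides, in the other one with the higher; in one further pair the barrier differs though the reaction energy does not.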